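`Brc1ccc([C:4]2(c3ccc(Br)cc3)[N:6]=[N:5][CH2:1][S:7]2)cc1`

C4 in `Brc1ccc([C:4]2(c3ccc(Br)cc3)[N:6]=[N:5][CH2:1][S:7]2)cc1` is a ring carbon with four neighbours: N6, S7 and two phenyl rings, each of which bears a bromine atom at its para position. C1, the other ring carbon, is a methylene group with N5 and S7 as its neighbours. The ring has five members, in the sequence C4, N6, N5, C1, S7, so S7 bridges the two carbons on one side, and N5 and N6 bridge them on the other through a nitrogen-nitrogen double bond. Each ring nitrogen has two neighbours: N5 is bonded to C1 and N6, and N6 to C4 and N5. Both carbons thus carry a nitrogen atom and the sulfur atom. The bromine atoms stand on aryl carbons and on none of the reacting atoms.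

The step as drawn is `Brc1ccc([C:4]2(c3ccc(Br)cc3)[N:6]=[N:5][CH2:1][S:7]2)cc1>>Brc1ccc([C-:4](c2ccc(Br)cc2)[S+:7]=[CH2:1])cc1.[N:6]#[N:5]`. As drawn, from left to right, this step is a loss of dinitrogen from a 2,5-dihydro-1,3,4-thiadiazole to a reactive thiocarbonyl ylide, which goes on to a thiirane in the Barton-Kellogg olefination.

On comparing the two sides of the arrow, two bonds break, C1-N5 and N6-C4, so the ring opens at two places and N5 and N6 leave as `N#N`. The two nitrogen atoms are joined by a triple bond on the right. The remaining fragment `[CH2:1]=[S+:7][C-:4](c1ccc(Br)cc1)c1ccc(Br)cc1` is an open chain of C4, S7 and C1. S7 stays bonded to both carbons. C1-S7 rises to a double bond. C4 carries a formal negative charge and both bromophenyl rings, and S7 carries a formal positive charge. The two charges cancel, so this fragment is neutral overall, and the reactant is neutral too.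

The level is B3LYP-D3(BJ)/def2-SVP in the gas phase and the energies are given in electronic energy, unless something else is named; a barrier is counted from the minimum at the reactant end of the path. The charges are IAO charges and the bond orders are of Wiberg's kind, in the IAO basis.

The bonds to look at on the way up are those that tie N5 to C1 and N6 to C4. In the calculation, at 26% of the stretch of the path in which the bonds change the electronic energy at B3LYP-D3(BJ)/def2-SVP in the gas phase is 12.2 kcal/mol above the minimum at the reactant end of the path, with C1-N5 at 1.50 Å (bond order 0.94), N6-C4 at 2.00 Å (0.60).

Where does the transition state lie? The transition state lies at 49% of the stretch of the path in which the bonds change.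

How high does it stand? In the calculation the climb comes to a 19.4 kcal/mol barrier in electronic energy above the minimum at the reactant end of the path at B3LYP-D3(BJ)/def2-SVP in the gas phase. Beside it stands a 24.9 kcal/mol barrier in electronic energy above the minimum at the reactant end of the path at ωB97M-V/def2-TZVP//B3LYP-D3(BJ)/def2-SVP in the gas phase.

How far have the two breaking bonds changed there? The two breaking bonds have made 55% of their change in bond order at the transition state, on average: by that measure (under 40% early, over 60% late) it is central; where it lies on the way, in per cent of the stretch, is another measure. The path has a single stage.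

For the way down, the atoms to look at are again C1, N5, N6 and C4. On the computed path, at 96% of the stretch of the path in which the bonds change the electronic energy at B3LYP-D3(BJ)/def2-SVP in the gas phase is 4.3 kcal/mol above the minimum at the reactant end of the path, with C1-N5 at 2.61 Å (bond order 0.07), N6-C4 at 2.60 Å (0.06). At 96% of that stretch the path is not yet at its end: the energy there lies 5.2 kcal/mol above the minimum at the product end of the path. The calculation gives a reaction energy of -0.9 kcal/mol in electronic energy between the minima at the two ends of the path at B3LYP-D3(BJ)/def2-SVP in the gas phase.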